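Notes to self on one blind forecast. What the forecaster could see: the two reactants `[CH2:5]=[CH2:2]` and `O[O:8][CH2:1]O`, the one product `O[O:8][CH2:2][CH2:5][CH2:1]O`, and which bonds change. What it could not see: any length, bond order, charge or energy from the calculation.

The structures first. In the reactants C1 is a methylene carbon that bears a hydroxyl group and is bonded to O8, and O8 is bonded to a second oxygen that carries a hydrogen. C2 and C5 are the two carbons of the alkene. In the product C1-C5 is a new bond and C2-O8 is a new bond, while C1-O8 breaks. The double bond C2-C5 drops to a single bond. The four reacting atoms C1, O8, C2 and C5 make a four-membered ring at the saddle point, so the two alkene carbons sit in the product between a carbon and an oxygen that were bonded to each other in the reactant.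

Now the forecast. The forecaster reasoned that putting a double bond into a single bond in one thermal step is orbitally unfavourable and should cost a lot. It thought the hydroxyl group on C1 could help by lone-pair donation as C1-O8 loosens, and it thought the peroxide oxygen would be a reasonable leaving partner. The forecaster argued that this help would stay limited, since the alkene has no donor group to carry positive charge and since charge separation should be costly without a solvent. The barrier was therefore expected to lie under that of a plain forbidden insertion and above that of a typical polar addition. On geometry, the forecaster pictured C1-C5 forming ahead of C2-O8, so C1-C5 was expected to be moderately stretched. It reasoned that C2-O8 would come later and would carry the slightly smaller distance only because carbon-oxygen bonds are shorter by nature. With C1-O8 expected to be well broken, the forecaster judged that the transition state would be central.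

The RGD1 data set reports no path followed from this saddle point at a DFT level; it assigned the saddle point to this reaction with a trained classifier. The saddle point and the energies are the set's: electronic energies at B3LYP-D3/TZVP in the gas phase, each side as the set optimised it, each molecule on its own. Ours, at B3LYP-D3(BJ)/def2-SVP on the set's geometries, are the bond orders (Wiberg, IAO basis) and the IAO charges.

Geometry of the four-membered ring comes next. The calculation gives 2.57 Å for C1-C5 and 1.58 Å for C2-O8 and 2.01 Å for C1-O8 at the transition state. On the two bonds to O8: C2-O8 at the transition state, 1.58 Å, is shorter than C1-O8, 2.01 Å. The bond orders of the two new bonds can be set side by side: the bond order of C2-O8 at the transition state, 0.72, is larger than that of C1-C5, 0.36. The breaking bond shows a C1-O8 bond order of 0.35 at the transition state, and the alkene bond shows a C2-C5 bond order of 1.25.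

How far has each bond changed at the saddle point? For the new bonds: C1-C5 has made 36% of its change in bond order, and C2-O8 has made 75% of its change in bond order. The forecast that C1-C5 would form ahead of C2-O8 does not hold. For the breaking bond: C1-O8 has made 64% of its change in bond order. Over the whole set: on average the three forming and breaking bonds stand at 58% of their change in bond order. The calculation also gives a synchronicity of 0.81 at the transition state.

Now the charges on the four ring atoms. On the alkene carbons the calculation finds C2 with a charge of -0.07 e at the transition state and C5 with a charge of -0.43 e. On the other two ring atoms it finds C1 with a charge of 0.06 e and O8 with a charge of -0.25 e.

Then the energies. The calculation gives a 66.8 kcal/mol barrier above the separate reactants. For the whole step it gives a reaction energy of -20.8 kcal/mol. For the way back it gives an 87.6 kcal/mol reverse barrier above the product.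

The verdicts, item by item. On the carbon-carbon distance: the blind forecast of 2.20 Å for C1-C5 at the transition state was 0.37 Å too short. On the carbon-oxygen distance: the forecast of 2.10 Å for C2-O8 was 0.52 Å too long. On the position of the saddle point: the blind forecast that the transition state would be central holds: this is a central transition state. On the height: the blind forecast of 48.0 kcal/mol for the barrier was 18.8 kcal/mol too low.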